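In `C[Si](C)(C)O/[CH:5]=[CH:3]\[CH2:1][N:9]=[N+:8]=[N-:7]>>C[Si](C)(C)O[C@H:5]([CH:3]=[CH2:1])[N:7]=[N+:8]=[N-:9]`, the bond to be made is N7-C5 and the bond to be broken is N9-C1. The step drawn here, read from left to right, is a [3,3]-sigmatropic shift of an allylic azide (Winstein rearrangement). The reactant is built on a chain of three carbons. C5 carries one hydrogen and the oxygen of a trimethylsilyloxy group, and a double bond joins it to C3, which carries one hydrogen. C3 is joined to C1, a methylene carbon that holds the azide through N9. As drawn, the oxygen and C1 stand cis across the double bond. The azide is a chain of three nitrogens, N9, N8 and N7, with N8 formally positive and the terminal N7 formally negative. The product is likewise an allylic azide, but the azide is attached at the carbon that bears the silyloxy oxygen. As N7-C5 forms, C5 becomes a stereocentre with four different partners: hydrogen, the oxygen, C3 and N7. C3-C5 drops to a single bond, C1-C3 rises to a double bond, and C1 ends up as the methylene end of a vinyl group. In the product's azide, N7 is the atom bound to carbon and N9 is the formally negative end. The energies are electronic, in the gas phase; by reaction energy is meant the difference between the reactant and the product, each at its lowest located minimum; both levels are run on one set of geometries, from B3LYP-D3(BJ)/def2-SVP. This step's reaction energy reads -0.6 kcal/mol at M06-2X/def2-TZVP and -0.9 kcal/mol at ωB97M-V/def2-TZVP: the reaction energy shifts by -0.3 kcal/mol. For this class (108 counted steps), the same change of level shifts the reaction energy by -0.7 kcal/mol in the median, by -1.0 kcal/mol to -0.1 kcal/mol in eight of ten; among those counted, this step lies inside that span. For a further step in this class, take 0.7 kcal/mol off the value at M06-2X/def2-TZVP, and the result estimates that step's reaction energy at ωB97M-V/def2-TZVP; 0.6 kcal/mol is the margin, as far as that span reaches from the median; the margin is on the shift between the two levels alone, not on how accurate either level is. Applied to this step, the rule turns -0.6 kcal/mol into -1.3 kcal/mol (less 0.7 kcal/mol), against -0.9 kcal/mol at ωB97M-V/def2-TZVP, a gap of 0.4 kcal/mol, inside the margin.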